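Student: When people quote the barrier of this step, which number do they mean?

Tutor: Several numbers can be correct for the one saddle point, so let us go slowly and begin with what sits where. In the azide `COC(=O)[N:7]=[N+:9]=[N-:1]`, N7 carries the ester group and N1 is the bare end of the chain of three nitrogens. In the partner `C=CC[CH:5]=[CH2:2]`, C2 is a methylene end, while C5 carries a chain that ends in a further carbon-carbon double bond. The whole step, with its labels, is `COC(=O)[N:7]=[N+:9]=[N-:1].C=CC[CH:5]=[CH2:2]>>C=CC[C@H:5]1[N:7](C(=O)OC)[N:9]=[N:1][CH2:2]1`. Two bonds form, N7-C5 and N1-C2. C5-C2 drops to a single bond, and so does N7-N9. The product `C=CC[C@@H:5]1[CH2:2][N:1]=[N:9][N:7]1C(=O)OC` holds a five-membered ring of N7, N9, N1, C2 and C5.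

The step drawn here, read from left to right, is a 1,3-dipolar cycloaddition of an azide to an alkene.

Before any calculation, what might a reader of these structures think? The forecaster reasoned that an azide would add only sluggishly to an unactivated alkene. The ester group on N7 should moderate that, because it should lower the azide's frontier orbitals and make it a better acceptor. The forecaster reasoned that a pi bond and the dipole's weak central bonding would give way to two new sigma bonds and a ring. That exchange should release energy clearly.

To talk about a height, we must first fix a convention. The level is ωB97M-V/def2-TZVP//B3LYP-D3(BJ)/def2-SVP in the gas phase, the energies are given in electronic energy and a barrier is counted from the separated molecules, unless something else is named. The calculation arrives at a barrier of 18.8 kcal/mol above the separated molecules, in electronic energy at ωB97M-V/def2-TZVP//B3LYP-D3(BJ)/def2-SVP in the gas phase. The blind forecast of 19.0 kcal/mol for the barrier in electronic energy above the separated molecules at ωB97M-V/def2-TZVP//B3LYP-D3(BJ)/def2-SVP in the gas phase turned out 0.2 kcal/mol too high, which counts as a hit.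

Now look at the starting point of the count. On the way in, the two partners form a complex, and this minimum is a zero of its own. From there the climb comes out as a barrier of 21.8 kcal/mol above the complex of the two partners, in electronic energy at ωB97M-V/def2-TZVP//B3LYP-D3(BJ)/def2-SVP in the gas phase. How far apart do the two zeros lie? Counted from the complex of the two partners the barrier in electronic energy at B3LYP-D3(BJ)/def2-SVP in the gas phase is 5.9 kcal/mol higher than counted from the separated molecules. One caution: in a basis of this size each partner borrows the other's basis functions once the two are close, which lowers the complex and the transition state by a few kcal/mol against the separated molecules (basis-set superposition).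

Next, keep the structures and change only the method. On the geometries optimised at B3LYP-D3(BJ)/def2-SVP, the saddle point's and those of the minima on both sides, the barrier in electronic energy above the separated molecules in the gas phase comes to 11.1 kcal/mol at B3LYP-D3(BJ)/def2-SVP, 17.8 kcal/mol at M06-2X/6-311+G(d,p), 15.4 kcal/mol at M06-2X/6-31G(d), 15.2 kcal/mol at PBE0-D3(BJ)/def2-TZVP and 18.8 kcal/mol at ωB97M-V/def2-TZVP. Each alternative can also be set against the level of the geometries. With B3LYP-D3(BJ)/def2-SVP as the reference, M06-2X/6-31G(d)//B3LYP-D3(BJ)/def2-SVP gives a barrier, counted from the separated molecules, that is 4.3 kcal/mol higher, in electronic energy in the gas phase. Likewise, with B3LYP-D3(BJ)/def2-SVP as the reference, M06-2X/6-311+G(d,p)//B3LYP-D3(BJ)/def2-SVP gives a barrier, counted from the separated molecules, that is 6.7 kcal/mol higher, in electronic energy in the gas phase. In the same way, with B3LYP-D3(BJ)/def2-SVP as the reference, PBE0-D3(BJ)/def2-TZVP//B3LYP-D3(BJ)/def2-SVP gives a barrier, counted from the separated molecules, that is 4.1 kcal/mol higher, in electronic energy in the gas phase.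

Last comes the surrounding medium, taken one model at a time. The barrier, counted from the separated molecules, moves by 0.9 kcal/mol on the way from the gas phase into a conductor-like polarizable continuum model of acetonitrile, at B3LYP-D3(BJ)/def2-SVP, in electronic energy: the two values count as about the same. Likewise, the barrier, counted from the separated molecules, moves by 0.6 kcal/mol on the way from the gas phase into the SMD (solvation model based on density) continuum model of acetonitrile, at B3LYP-D3(BJ)/def2-SVP, in electronic energy: the two values count as about the same. Turning to the other solvent, the barrier, counted from the separated molecules, moves by 0.6 kcal/mol on the way from the gas phase into a conductor-like polarizable continuum model of toluene, at B3LYP-D3(BJ)/def2-SVP, in electronic energy: the two values count as about the same. Its second model completes the set: the barrier, counted from the separated molecules, moves by 0.8 kcal/mol on the way from the gas phase into the SMD (solvation model based on density) continuum model of toluene, at B3LYP-D3(BJ)/def2-SVP, in electronic energy: the two values count as about the same.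

So where does the step lead? The step has a -33.6 kcal/mol reaction energy between the separate, relaxed molecules of the two sides, in electronic energy at ωB97M-V/def2-TZVP//B3LYP-D3(BJ)/def2-SVP in the gas phase. The blind forecast of -25.0 kcal/mol for the reaction energy in electronic energy between the separate, relaxed molecules of the two sides at ωB97M-V/def2-TZVP//B3LYP-D3(BJ)/def2-SVP in the gas phase turned out 8.6 kcal/mol too high. The path has a -30.6 kcal/mol reaction energy between the minima at the two ends of the path, in electronic energy at ωB97M-V/def2-TZVP//B3LYP-D3(BJ)/def2-SVP in the gas phase. The path also shows a -26.5 kcal/mol reaction energy between the minima at the two ends of the path, in electronic energy at B3LYP-D3(BJ)/def2-SVP in the gas phase.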